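Notes on the azide pair, structures first. The ethoxy reaction as drawn: `CCOc1ccc[c:5]([N:2]=[N+:9]=[N-:4])[n:7]1>>CCOc1ccc[c:5]2[n:2][n:9][n:4][n:7]12`. The 3-furyl reaction as drawn: `c1cc(-c2ccoc2)[n:7][c:5]([N:2]=[N+:9]=[N-:4])c1>>c1cc(-c2ccoc2)[n:7]2[n:4][n:9][n:2][c:5]2c1`. In both members the azide hangs on C5 through N2, and C5 is bonded to the ring nitrogen N7. The drawn closure joins N7 to the azide's end nitrogen N4, and N7-N4 is the new bond. The product carries a new five-membered ring fused to the six-membered ring. The one change is the group on the other carbon next to N7: ethoxy in one member, 3-furyl in the other. Neither group stands on an atom that gains a bond; each stands next to N7.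

The forecaster reasoned that ethoxy would place extra electron density on the attacking atom N7. That should make N7 a better nucleophile toward the azide end. The 3-furyl group was thought to dilute its donation through its own ring and to add a cost near N4. The forecaster expected the ethoxy member to have the lower barrier and guessed a gap in its favour.

For the energies: unless the sentence names something else, read every energy as electronic energy at ωB97M-V/def2-TZVP on geometries from B3LYP-D3(BJ)/def2-SVP in the gas phase and every barrier as measured from the reactant at its lowest located minimum. The blind forecast that the ethoxy member would have the lower barrier does not hold: the barrier in electronic energy above the reactant at its lowest located minimum at ωB97M-V/def2-TZVP//B3LYP-D3(BJ)/def2-SVP in the gas phase for the 3-furyl member, 19.5 kcal/mol, is lower than that for the ethoxy member, 22.5 kcal/mol. As for the size of the gap, the blind forecast of 1.5 kcal/mol for the gap by which the ethoxy member would lie below the other, both barriers taken in electronic energy above the reactant at its lowest located minimum at ωB97M-V/def2-TZVP//B3LYP-D3(BJ)/def2-SVP in the gas phase, came out 4.5 kcal/mol too large. Going from the 3-furyl member to the ethoxy member, the barrier in electronic energy above the reactant at its lowest located minimum at ωB97M-V/def2-TZVP//B3LYP-D3(BJ)/def2-SVP in the gas phase of the ethoxy member lies 3.0 kcal/mol above that of the 3-furyl member.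

Now the two transition states. By bond order is meant the Wiberg bond order in the IAO basis, at B3LYP-D3(BJ)/def2-SVP. The group stands next to N7. The bond to ask about is N7-N4. In the calculation, the share of its change in bond order that N7-N4 has made at the transition state of the ethoxy member, 44%, is larger than that at the transition state of the 3-furyl member, 36%. On position along the path, the transition state of the 3-furyl member is early, and the transition state of the ethoxy member is central.

Then where the two steps end: the reaction energy in electronic energy between the reactant and the product, each at its lowest located minimum at ωB97M-V/def2-TZVP//B3LYP-D3(BJ)/def2-SVP in the gas phase for the 3-furyl member, -4.7 kcal/mol, is lower than that for the ethoxy member, 2.8 kcal/mol. Final pair of barriers for these notes, from the geometry side: the barrier in electronic energy above the reactant at its lowest located minimum at B3LYP-D3(BJ)/def2-SVP in the gas phase for the 3-furyl member, 19.6 kcal/mol, is lower than that for the ethoxy member, 23.4 kcal/mol.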